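Start at the reactant end of the path, with every bond still as drawn on the left of the scheme: `CC(C)(C)[C@@H:11]1[CH2:5][c:6]2[cH:10][cH:2][cH:7][cH:3][c:8]21>>CC(C)(C)/[CH:11]=[c:8]1/[c:6](=[CH2:5])[cH:10][cH:2][cH:7][cH:3]1`. As drawn, from left to right, this step is an electrocyclic ring opening of a cyclobutene. The starting material is a single molecule, a benzene ring with a four-membered ring fused onto it. The four-membered ring is made of C11, C5, C6 and C8. C6 and C8 are the two carbons it shares with the benzene ring, whose remaining carbons run C10, C2, C7 and C3 going round from C6 to C8. C5 is a methylene carbon with two hydrogens on it. C11 holds one hydrogen and a tert-butyl group, and it is drawn as a defined stereocentre. That tert-butyl group is the one substituent in the whole molecule: C10, C2, C7 and C3 each carry a hydrogen, and C6 and C8 carry nothing beyond their ring bonds. The bond that is going to go therefore has the tert-butyl carbon C11 at one end and the bare methylene C5 at the other.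

What has to change can be read off by comparing the two drawings. C11-C5, the bond between the two carbons of the four-membered ring that lie outside the benzene ring, breaks. That is the one bond lost, and no new bond forms between atoms that were apart: the same skeleton redistributes its double bonds. C11-C8 rises to a double bond, and so does C6-C5. C6-C8, the bond at the ring fusion, drops to a single bond. Round the six-membered ring, C6-C10, C2-C7 and C3-C8 drop to single bonds, while C10-C2 and C7-C3 rise to double bonds.

The product is one molecule again, an isomer of the starting material. Its six-membered ring keeps the same six carbons, now with two double bonds inside the ring and two exocyclic double bonds on neighbouring ring carbons. C8 carries the double bond to C11, which keeps its hydrogen and its tert-butyl group. C6 carries the double bond to C5, now a methylene end with its two hydrogens. The stereocentre at C11 exists on the left of the scheme alone.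

How far a bond has come means the share that it has made of its change in Wiberg bond order between the path's two ends; energies are electronic, at B3LYP-D3(BJ)/def2-SVP, in the gas phase, counted from the minimum at the reactant end of the path. 40.3 kcal/mol up to the saddle point, +18.4 kcal/mol from end to end of the path. The saddle point in numbers: C11-C5 2.32 Å (bond order 0.57). The breaking bond has come 49% of its way at the saddle point; the 210 steps of its class computed alike show a median of 45%, eight of ten between 41% and 49%: this step lies at the upper edge of that span, within a point of its end. Up to a reaction energy of -9.5 kcal/mol, their median, these steps make up the more downhill half, with saddle points at a median of 46%; the other half at 43%: 3 points apart, the more downhill half the further along, but step by step no tie bears it out (a correlation of +0.08 between reaction energy and progress): in this class the two halves do not part clearly; this step is of the less downhill half. Its class beside two others computed alike, in the order of their median reaction energies; each gives that median and the median of how far the bonds have come at the saddle points: a Diels-Alder reaction, 3,848 steps: -34.9 kcal/mol, 35%; a ring closure of an alpha-diazoimine to a 1,2,3-triazole, 54 steps: -22.4 kcal/mol, 20%; this step's class, 210 steps: -9.5 kcal/mol, 45%. Within 4 points of the median of this step's class: there lie eight of ten or more of its steps, and so much a next step of the class has to allow for.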